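`c1c(OC2[CH2:1][N:6]([C:3](=[O:4])[c:2]3[cH:5]n(nc3)C)[CH2:7]2)cncc1N1C(C)(c2c(C1=O)ccc(Cl)c2)C`

Quick notes. Both sides of this step keep every bond: the methylpyrazole, the carbonyl C3-O4, the azetidine with its ether oxygen, and the pyridine carrying the chlorinated lactam all stay attached as drawn. The molecule, for both ends: `c1c(OC2[CH2:1][N:6]([C:3](=[O:4])[c:2]3[cH:5]n(nc3)C)[CH2:7]2)cncc1N1C(C)(c2c(C1=O)ccc(Cl)c2)C`. The moving part is C3-N6, the link between the carbonyl and the azetidine nitrogen. The step is a rotation around the bond from carbon to nitrogen in a tertiary amide. C7 and C1 trade places: C7 is on the side of O4 in the form it leaves, C1 in the form it reaches. The origin of both geometries and energies is a neural network potential named OrbMol v2. The drawing makes C7 and C1 equivalent: the two ends differ only in how the rest is folded.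

The forecast came first, made from a note on the starting form, the drawing and the kind of step, with no number to lean on. The forecaster took the lost donation of the nitrogen lone pair into the carbonyl as the thing that set the barrier, and judged it lower than in a simple dialkyl amide: the electron-rich pyrazole at C2 already fed the carbonyl, the strained ring left N6 somewhat pyramidal, and the gas phase offered no polar stabilisation of the charge-separated form. Sterics seemed to add little, as the tied-back carbons C1 and C7 met the aromatic ring and O4 only mildly. The pyrazole was expected to stay nearly coplanar with the carbonyl, perhaps twisting a little at the saddle. The two end states looked nearly equivalent, with the ring symmetric about the axis through N6 and the ether-bearing carbon and the aryloxy group remote from the amide, which argued for a reaction energy near zero. With the lone pair decoupled and the nitrogen pyramidal at the saddle, the forecaster thought C3-N6 should stretch clearly.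

Now the calculation. Values are gas-phase electronic energy, measured from the starting form. The step passes a saddle point 12.3 kcal/mol above the start. The barrier comes from a single initial conformer. For the barrier the guess came to 13.0 kcal/mol, 0.7 kcal/mol too high. The second minimum sits 2.2 kcal/mol above the first. That leaves 10.1 kcal/mol for the reverse step. For the end minus the start the guess came to 0.1 kcal/mol, 2.1 kcal/mol too low. OrbMol v2 was fitted to ωB97M-V in def2-TZVPD. Next, the geometry. C3-N6 runs from 1.36 Å in the form it leaves to 1.44 Å at the saddle and to 1.37 Å in the form it reaches. The guess of 1.44 Å for the axis at the saddle point met the computed value. Then the turn itself, atom by atom. At the saddle point the dihedral angle O4-C3-N6-C1 comes to 50°; it is about 155° in the form it leaves and about -20° in the form it reaches. The torsion angle O4-C3-N6-C7 is about 20° in the form it leaves, -51° at the saddle and about -145° in the form it reaches. At the transition state both groups on N6 lean toward O4, one on each face of the carbonyl plane. The total of the bond angles around N6 reads about 320° at the transition state, against 350° in the form it leaves and 343° in the form it reaches. Then the neighbouring bonds. In the form it leaves C3-O4 is 1.22 Å, at the transition state 1.21 Å, in the form it reaches 1.22 Å. C3-C2 runs from 1.48 Å in the form it leaves to 1.46 Å at the saddle and to 1.47 Å in the form it reaches. At the saddle point the departure from flat about C2-C3 comes to about 0°; it is about 0° in the form it leaves and about 20° in the form it reaches. Only one of the two ways over the top was computed.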